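Notes to self on what "the barrier" means for this cycloaddition. Start with the drawings. The enal `F[C:4](=[CH2:9])[CH:2]=[O:5]` carries a fluorine on C4, which sits between the methylene end C9 and the aldehyde carbon C2 with its oxygen O5. The partner `C1CO[CH:1]=[CH:6]C1` is a six-membered ring whose oxygen is bonded to C1, and C1 is double-bonded to C6. In the step, C9-C1 forms and O5-C6 forms. C4-C2 rises to a double bond, while C9-C4, C2-O5 and C1-C6 each go to a single bond. The product is the bicycle `FC1=CO[C@H]2CCCO[C@H]2C1`. At the transition state the reacting atoms make a ring of six, in the exo shape.

What would one say with no numbers at hand? The forecaster reasoned that the fluorine should pull density from the enal and so trim the barrier, and it reasoned that lone-pair donation back from fluorine should keep that effect small. The forecaster judged the enol ether to be a good donor. For the reaction energy, the forecaster argued that two pi bonds would be traded for two sigma bonds, and it thought the fused bicycle should take some of that gain back.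

Convention before any energy: energies are given in electronic energy at ωB97M-V/def2-TZVP//B3LYP-D3(BJ)/def2-SVP in the gas phase, unless something else is named, and a barrier is counted from the separated molecules. In that convention the saddle point stands as a 30.5 kcal/mol barrier in electronic energy above the separated molecules at ωB97M-V/def2-TZVP//B3LYP-D3(BJ)/def2-SVP in the gas phase. On the height of the climb, the blind forecast of 22.0 kcal/mol for the barrier in electronic energy above the separated molecules at ωB97M-V/def2-TZVP//B3LYP-D3(BJ)/def2-SVP in the gas phase lies 8.5 kcal/mol under the calculated value. The blind forecast of -23.0 kcal/mol for the reaction energy in electronic energy between the separate, relaxed molecules of the two sides at ωB97M-V/def2-TZVP//B3LYP-D3(BJ)/def2-SVP in the gas phase lies 3.5 kcal/mol over the calculated value.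

Now the starting point of the count. The two partners can form a complex, and from there the calculation finds a 35.9 kcal/mol barrier in electronic energy above the complex of the two partners at ωB97M-V/def2-TZVP//B3LYP-D3(BJ)/def2-SVP in the gas phase.

Then the level, on unchanged geometries: with the saddle point and the minima on both sides kept as optimised at B3LYP-D3(BJ)/def2-SVP, the barrier in electronic energy above the separated molecules in the gas phase comes to 22.9 kcal/mol at B3LYP-D3(BJ)/def2-SVP, 21.1 kcal/mol at PBE0-D3(BJ)/def2-SVP, 23.9 kcal/mol at PBE0-D3(BJ)/def2-TZVP, 27.6 kcal/mol at ωB97X-D/def2-SVP and 30.5 kcal/mol at ωB97M-V/def2-TZVP. Against the geometry's own level the shifts go one at a time. To begin, going from B3LYP-D3(BJ)/def2-SVP to PBE0-D3(BJ)/def2-SVP//B3LYP-D3(BJ)/def2-SVP, in electronic energy in the gas phase, lowers the barrier, counted from the separated molecules, by 1.8 kcal/mol. With the other basis, going from B3LYP-D3(BJ)/def2-SVP to PBE0-D3(BJ)/def2-TZVP//B3LYP-D3(BJ)/def2-SVP, in electronic energy in the gas phase, moves the barrier, counted from the separated molecules, by 0.9 kcal/mol, which counts as about the same. Finally, going from B3LYP-D3(BJ)/def2-SVP to ωB97X-D/def2-SVP//B3LYP-D3(BJ)/def2-SVP, in electronic energy in the gas phase, raises the barrier, counted from the separated molecules, by 4.6 kcal/mol.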